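Reading the drawing, groups at the reacting atoms: a para-bromophenyl ring on one end of the ylide, two hydrogens on its other end, and two ring methylene carbons flanking the carbonyl carbon of the ketone. The step as drawn: `Brc1ccc([C:5]#[N+:3][CH2-:1])cc1.C1CC[C:9](=[O:8])C1>>Brc1ccc([C:5]2=[N:3][CH2:1][O:8][C:9]23CCCC3)cc1`. As drawn, from left to right, this step is a 1,3-dipolar cycloaddition of a nitrile ylide to a carbonyl group.

Left side, two molecules. One is the nitrile ylide: C5 carries the para-bromophenyl group and is triple-bonded to N3, which has the formal positive charge; N3 is bonded to C1, a methylene end with the formal negative charge. The other is cyclopentanone: C9 is the carbonyl carbon, double-bonded to O8. Right side, one molecule, with no formal charges. It has two five-membered rings that share one carbon, plus the bromophenyl ring. Note to self on the new ring: it runs C5, N3, C1, O8, C9 and back to C5, and C9 is the shared carbon. Two bonds are new: C5-C9 forms, joining the aryl-bearing carbon to the carbonyl carbon, and C1-O8 forms, joining the methylene end to the carbonyl oxygen. C9-O8 drops to a single bond. The triple bond of the ylide appears in the product as a carbon-nitrogen double bond, the one double bond of the new ring. No pair of atoms bonded on the left is unbonded on the right. In the product, C9 has no hydrogen: its neighbours are C5, O8 and the two ring methylene carbons. C1 is a methylene between N3 and O8.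

Reaction energies are differences between the separate, relaxed molecules of the two sides; the energies are electronic, in the gas phase; both levels are run on one set of geometries, from B3LYP-D3(BJ)/def2-SVP. This step's reaction energy reads -55.9 kcal/mol at M06-2X/def2-TZVP and -57.8 kcal/mol at ωB97M-V/def2-TZVP; that is a shift of -1.9 kcal/mol. Within the class, over 66 counted steps, the shift has a median of -1.6 kcal/mol, eight of ten from -2.2 kcal/mol to -1.0 kcal/mol; this step, not one of those counted, lies inside that span. With a further step of this class in hand, its reaction energy at M06-2X/def2-TZVP less 1.6 kcal/mol stands for the one at ωB97M-V/def2-TZVP, allowing 0.6 kcal/mol, that span's farthest reach from its median; that margin is on the change of level alone. This step by the rule: -55.9 kcal/mol less 1.6 kcal/mol comes to -57.5 kcal/mol, where ωB97M-V/def2-TZVP gives -57.8 kcal/mol, 0.3 kcal/mol away, inside the margin; without the median shift the two values lie 1.9 kcal/mol apart.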